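The forecaster thought at once of one atom on the move. The step as drawn is `O[CH2:9][C:7]#[C:1][NH2:3]>>O/[CH:9]=[CH:7]\[C-:1]=[NH2+:3]`. On the left H9 is bonded to C9, which also carries the hydroxyl group, and C7 and C1 share a triple bond, with the amino group on C1. On the right the former H9 is bonded to C7, C1 bears a formal negative charge and N3 a formal positive one. The C9-H9 bond breaks and the C7-H9 bond forms. C1-C7 drops to a single bond, while N3-C1 and C9-C7 each rise to a double bond.

What sort of event should this be? The forecaster pictured H9 bridging C9 and C7 while the pi system of the triple bond reorganised. It reasoned that the hydrogen would travel with its electron pair. The oxygen lone pair was thought to push from C9, and the forecaster argued that the pi bond between C7 and C1 would be used up in making the new bond to C7. The amino nitrogen was thought to rescue the pair left on C1 only in part.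

Which way should the step lean? The forecaster judged the product to lie high above the starting alcohol. A step that steep should place its transition state close to the product side, and the forecaster concluded that it would be late.

How costly should the climb be? The forecaster reasoned that a hydrogen bridging two carbons at single-bond separation would be expensive. It expected a bent three-centre bond with poor overlap, and it expected the pi system to twist out of line during the shift. The hydroxyl and amino groups should ease that cost somewhat, but the forecaster argued that neither could remove it. It reasoned that the slope of the step would add to that penalty in its figure for the barrier.

What should the two bonds to H9 look like? A late transition state would have C7-H9 already short and C9-H9 stretched. The forecaster inferred that the hydrogen would have passed the midpoint toward C7.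

The calculation takes over with the energies. Energies are given in electronic energy at M06-2X/def2-TZVP//B3LYP-D3(BJ)/def2-SVP in the gas phase, unless something else is named, and a barrier is counted from the minimum at the reactant end of the path. The path runs in one stage. The step carries a 10.3 kcal/mol reaction energy in electronic energy between the minima at the two ends of the path at M06-2X/def2-TZVP//B3LYP-D3(BJ)/def2-SVP in the gas phase. With the saddle point and the minima on both sides kept as optimised at B3LYP-D3(BJ)/def2-SVP, the barrier in electronic energy above the minimum at the reactant end of the path in the gas phase comes to 51.7 kcal/mol at B3LYP-D3(BJ)/def2-SVP, 55.7 kcal/mol at ωB97M-V/def2-TZVP and 58.8 kcal/mol at M06-2X/def2-TZVP. The blind forecast of 65.0 kcal/mol for the barrier in electronic energy above the minimum at the reactant end of the path at M06-2X/def2-TZVP//B3LYP-D3(BJ)/def2-SVP in the gas phase lies 6.2 kcal/mol over the calculated value.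

Where does H9 stand at the saddle point? The bond it leaves begins with C9-H9 at 1.11 Å at the reactant end of the path, and the saddle point has C9-H9 at 1.43 Å at the transition state. The forecast of 1.40 Å for C9-H9 is 0.03 Å shorter than the calculated value and counts as a hit. The path ends with C7-H9 at 1.11 Å at the product end of the path, and the saddle point has C7-H9 at 1.31 Å at the transition state. The forecast of 1.30 Å for C7-H9 is 0.01 Å shorter than the calculated value and counts as a hit. C9-H9 at the transition state, 1.43 Å, is longer than C7-H9, 1.31 Å.

The look of the saddle point is the last question. By bond order is meant the Wiberg bond order in the IAO basis, by charge the IAO charge, at B3LYP-D3(BJ)/def2-SVP. The two bonds to H9 stand with C7-H9 with a bond order of 0.44 at the transition state and C9-H9 with a bond order of 0.41. The carbon and nitrogen frame has N3-C1 with a bond order of 1.43, C1-C7 with a bond order of 1.79 and C9-C7 with a bond order of 1.31. C7-H9 has made 48% of its change in bond order, and C9-H9 has made 56% of its change in bond order. The two forming and breaking bonds have made 52% of their change in bond order on average, with a synchronicity of 0.92 at the transition state. The blind forecast that the transition state would be late does not hold: this is a central transition state.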